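What the forecaster had in this case was the drawn structures, the bonds that change, the level of theory and the medium; it had no number from the calculation. The step is drawn as `O=CC/[C:5]([CH2:2]C=O)=[O+:7]/[O-:8]>>O=CC/[C:5](=[CH:2]/C=O)[O:7][OH:8]`. The step drawn here, read from left to right, is a 1,4-shift of a hydrogen from the syn alkyl group of a carbonyl oxide to its end oxygen. As drawn, H2 stands on C2, which is bonded to C5; C5 carries O7, and O7 carries the end oxygen O8. H2-C2 breaks and H2-O8 forms, while C2-C5 rises to a double bond and C5-O7 drops to a single bond. C2 also carries an aldehyde group, and a second aldehyde group stands at the end of the other branch on C5.

The forecaster reasoned that the aldehyde group on C2 would make H2 more acidic. It expected the new double bond to end up conjugated with that aldehyde. Both effects should lower the barrier somewhat. The forecaster argued that the same group would also drain density from the carbonyl oxide unit that must accept the proton on O8. That drain should partly offset the gain. The s-trans shape of the aldehyde group on C2, relative to the forming C2-C5 double bond, was expected to give somewhat weaker conjugation at the transition state. From this balance the forecaster inferred a figure for the barrier. For the geometry, the forecaster pictured the hydrogen near the midpoint between C2 and O8. It guessed a length for each of the two bonds to H2. The forecaster concluded that the transition state would be central.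

The energies come next. For these, unless something else is named, an energy here is a free energy (harmonic, 1 M) at ωB97M-V/def2-TZVP on geometries from B3LYP-D3(BJ)/def2-SVP in the gas phase, and a barrier is counted from the reactant at its lowest located minimum. The step as drawn comes with a reaction energy of -23.6 kcal/mol in free energy (harmonic, 1 M) between the separate, relaxed molecules of the two sides at ωB97M-V/def2-TZVP//B3LYP-D3(BJ)/def2-SVP in the gas phase. Over the path itself the calculation yields a barrier in free energy (harmonic, 1 M) above the reactant at its lowest located minimum at ωB97M-V/def2-TZVP//B3LYP-D3(BJ)/def2-SVP in the gas phase that comes to 13.5 kcal/mol. The blind forecast of 17.5 kcal/mol for the barrier in free energy (harmonic, 1 M) above the reactant at its lowest located minimum at ωB97M-V/def2-TZVP//B3LYP-D3(BJ)/def2-SVP in the gas phase was 4.0 kcal/mol too high. The path has a single stage.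

The geometry of the migrating hydrogen is the next question. On the carbon side, the path opens with an H2-C2 distance of 1.11 Å at the reactant end of the path, and the optimised transition state has an H2-C2 distance of 1.34 Å at the transition state. The forecast of 1.26 Å for H2-C2 was 0.08 Å too short, which counts as a hit. On the oxygen side, the computed structures give an H2-O8 distance of 0.98 Å at the product end of the path and an H2-O8 distance of 1.37 Å at the transition state. The forecast of 1.30 Å for H2-O8 was 0.07 Å too short, which counts as a hit.

Distances alone leave open how much of each bond has changed, and bond orders address that. The charges are IAO charges and the bond orders are of Wiberg's kind, in the IAO basis, at B3LYP-D3(BJ)/def2-SVP. Around the migrating hydrogen, the transition state carries H2-C2 with a bond order of 0.49 at the transition state and H2-O8 with a bond order of 0.36. Among the heavy atoms, the same structure has C2-C5 with a bond order of 1.23 and C5-O7 with a bond order of 1.37. How far have the two bonds to the hydrogen come? H2-C2 has covered 45% of the way to its product bond order, and H2-O8 has covered 41% of the way to its product bond order. On average the two forming and breaking bonds stand at 43% of their change in bond order. At the transition state, H2-C2 and H2-O8 are about equally far along. The blind forecast that the transition state would be central holds: this is a central transition state.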